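Two bonds to make and one to break: in `Clc1ccc([C:5]#[CH:3])cc1.C[B:2](C)[Cl:1]>>C[B:2](C)/[C:5](c1ccc(Cl)cc1)=[CH:3]\[Cl:1]`, C5-B2 forms, C3-Cl1 forms and B2-Cl1 breaks. Take the partners one at a time. The alkyne `[CH:3]#[C:5]c1ccc(Cl)cc1` has its triple bond between C5 and C3; C5 carries the benzene ring, which has a chlorine of its own, and C3 carries a hydrogen. The boron partner `C[B:2](C)[Cl:1]` has two methyl groups and Cl1 on B2, and B2 has nothing else attached. In the product `C[B:2](C)/[C:5](=[CH:3]\[Cl:1])c1ccc(Cl)cc1`, B2 sits on C5, Cl1 sits on C3, and C5 and C3 are joined by a double bond. The two methyl groups stay on B2, the hydrogen stays on C3 and the ring stays on C5. The chlorine on the ring is a bystander in the drawing; the chlorine that moves is Cl1. The step drawn here, read from left to right, is a haloboration of an alkyne, boron and the halogen adding to one side over four centres. As drawn, Cl1 goes from B2 to C3, and B2 takes up C5 in its place. B2 ends with three carbon neighbours: the two methyl carbons and C5.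

What I want from the calculation is a height for this step, a place for its transition state, and a view of how the three bonds share the work. For the numbers that follow, unless something else is named, barriers are counted from the complex of the two partners and given in electronic energy, in the gas phase, at B3LYP-D3(BJ)/def2-SVP. The bond orders are of Wiberg's kind, in the IAO basis and the charges are IAO charges.

Keep one eye on the gap between B2 and C5 and the other on the gap between Cl1 and C3. 26% of the way along the stretch of the path in which the bonds change, the electronic energy at B3LYP-D3(BJ)/def2-SVP in the gas phase lies 20.2 kcal/mol above the complex of the two partners; C5-B2 measures 2.07 Å (bond order 0.27), C3-Cl1 measures 2.63 Å (0.04), B2-Cl1 measures 1.88 Å (0.91). Where does the transition state lie for the move of Cl1 from B2 to C3? The transition state lies at 41% of the stretch of the path in which the bonds change. How high is the pass that Cl1 has to cross on its way to C3? The move of Cl1 costs a 24.3 kcal/mol barrier in electronic energy above the complex of the two partners at B3LYP-D3(BJ)/def2-SVP in the gas phase. Beside it, for the same move of Cl1, stands a 25.7 kcal/mol barrier in electronic energy above the complex of the two partners at ωB97M-V/def2-TZVP//B3LYP-D3(BJ)/def2-SVP in the gas phase.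

How far have C5-B2, C3-Cl1 and B2-Cl1 come by the transition state? Judged by how far the bond changes have come at the transition state, 41% on average (under 40% early, over 60% late), the transition state is central; the per cent of the stretch says where it lies on the way, which is another measure. And which of the two new bonds, C5-B2 or C3-Cl1, has come further? C5-B2 is further along than C3-Cl1 at the transition state. Do B2-Cl1 and C3-Cl1, the two bonds of Cl1, change one after the other or together? Along the path B2-Cl1 and C3-Cl1 change together. C3-Cl1 has made half of its change by 51% of the stretch of the path in which the bonds change, and B2-Cl1 has made half of its change by 51% of that stretch. Along the path the bonds change in one stage.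

Now read the pair Cl1 and C3 again, with B2 in view. 50% of the way along the stretch of the path in which the bonds change, the electronic energy at B3LYP-D3(BJ)/def2-SVP in the gas phase lies 22.6 kcal/mol above the complex of the two partners; C5-B2 measures 1.68 Å (bond order 0.70), C3-Cl1 measures 2.27 Å (0.48), B2-Cl1 measures 2.09 Å (0.62). The point at 50% of that stretch is not the path's end: its energy stands 28.9 kcal/mol above the minimum at the product end of the path. Over the whole step the calculation gives a reaction energy of -6.3 kcal/mol in electronic energy between the minima at the two ends of the path at B3LYP-D3(BJ)/def2-SVP in the gas phase.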